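The acetyl member is `CC(=O)/[CH:4]=[CH:1]\[CH:3]=[CH:7]/[CH:8]=[CH2:9]>>CC(=O)[C@H:4]1[CH2:9][CH:8]=[CH:7][CH:3]=[CH:1]1`, and the trimethylsilyl member is `C[Si](C)(C)/[CH:4]=[CH:1]\[CH:3]=[CH:7]/[CH:8]=[CH2:9]>>C[Si](C)(C)[C@@H:4]1[CH2:9][CH:8]=[CH:7][CH:3]=[CH:1]1`.

The pair shown is made of two reactions of a single class: from left to right as drawn, a 6 pi electrocyclic ring closure each time.

An open chain of six carbons, C4, C1, C3, C7, C8 and C9, stands on the left-hand side of both reactions. This chain is a triene, with double bonds between C1 and C4, between C7 and C3, and between C9 and C8. Each right-hand side holds a six-membered carbon ring with two double bonds. The changes in the bonds are the same in both reactions. C9-C4 forms as a new bond and closes the ring, joining the two ends of the chain. C1-C4 drops to a single bond, C7-C3 drops to a single bond, and C9-C8 drops to a single bond. C3-C1 rises to a double bond, and C8-C7 rises to a double bond. The one group that is changed stands on C4: the acetyl member carries an acetyl group there, joined through its carbonyl carbon, and the trimethylsilyl member carries a trimethylsilyl group, joined through silicon. On the left-hand side, this group sits on C4 at a chain end, on an atom whose bonds change. On the right-hand side, it sits on the same atom, now a ring carbon with single bonds to C1 and C9.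

The four reaction energies are electronic energies, computed at B3LYP-D3(BJ)/def2-SVP; structures are not part of the comparison: reactants and products are the gas-phase ones in both media; which member has the lower, that is the more negative, reaction energy is said only for differences above 1.0 kcal/mol; for both members the reaction energy is taken between the reactant and the product, each at its lowest located minimum, right-hand side less left-hand side. In the gas phase the acetyl member shows a reaction energy of -13.1 kcal/mol, the trimethylsilyl member one of -16.8 kcal/mol: the trimethylsilyl member is lower in reaction energy by 3.7 kcal/mol. Taken in a conductor-like polarizable continuum model of toluene, the reaction energy is -12.8 kcal/mol in the acetyl member's case and -16.3 kcal/mol in the trimethylsilyl member's; the two differ by 3.5 kcal/mol, with the trimethylsilyl member the lower. On paper, the trimethylsilyl member's reaction forwards and the acetyl member's backwards add up to an exchange, whose energy is the trimethylsilyl member's reaction energy less the acetyl member's. Putting the conductor-like model of toluene in place of the gas phase shifts the acetyl member's reaction energy by +0.3 kcal/mol and the trimethylsilyl member's by +0.5 kcal/mol: the difference goes from -3.7 kcal/mol to -3.5 kcal/mol, a change of 0.2 kcal/mol. From 88 reactions of this class 108 pairs were formed and counted: the median sizes are 0.2 kcal/mol for the shift of a reaction energy and 0.1 kcal/mol for the change of a difference; in eight pairs out of ten the change stays at 0.3 kcal/mol or less; for the 81 pairs that can be ranked in the gas phase, the ranking in the conductor-like model of toluene is the same in 77, reversed in none and too close to call in 4; that count includes this pair. For one more pair from the class, no correction is applied: the difference in the gas phase is taken over in the conductor-like model of toluene, and eight times out of ten that misses by 0.3 kcal/mol or less; in 77 of the 81 ranked pairs the lower member stays the same; single reaction energies are shifted at least twice as much, 0.2 kcal/mol against 0.1 kcal/mol in the median; the counts compare one setting with the other and give no verdict on the continuum model. This pair: a change of 0.2 kcal/mol in the difference, within the 0.3 kcal/mol that covers eight pairs in ten; and the trimethylsilyl member keeps the lower reaction energy from the gas phase to the conductor-like model of toluene.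

How often such an estimate holds was counted on some computed cases of the class; for further cases it may hold less often.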